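I begin with the drawings: the first reaction is `N[O:12][CH2:1][CH:6](N)[CH:2]=O>>N[CH:6]=[CH2:1].N[O:12][CH:2]=O`, and the second reaction is `C[N:11]([CH3:5])[CH2:7][CH:9]=[O:10]>>C[N:11]=[CH2:5].[OH:10][CH:9]=[CH2:7]`. How close together do the barriers lie, in electronic energy and in free energy, for the amino aldehyde that hands its formyl group from carbon to oxygen and for the dimethylamino aldehyde that splits into an imine and an enol?

I take the structures in order. The first reaction starts from `N[O:12][CH2:1][CH:6](N)[CH:2]=O`. I walk along the chain. An amino group sits on O12. O12 sits on the methylene carbon C1. C1 is joined to C6. C6 carries a further amino group and one hydrogen. C6 is also joined to C2. C2 is an aldehyde carbon, with its own hydrogen and its double-bonded oxygen. Three carbons stand in this chain: C1, C6 and C2. So the molecule holds an aldehyde, a free amino group and an aminooxy unit.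

Next, the changes. C2-O12 forms. C6-C2 breaks. C1-O12 breaks. C6-C1 rises to a double bond. These four bonds run around one ring: C1, C6, C2 and O12 are the four atoms of the ring at the transition state. The formyl carbon C2 leaves C6 and lands on O12. I keep track of what stays. C2 keeps its hydrogen and its double-bonded oxygen. O12 keeps its amino group. The amino group on C6 stays where it is. No hydrogen moves anywhere in this drawing.

At the end I have `[CH2:1]=[CH:6]N`, an enamine, with the amino group on C6 and a double bond from C6 to C1. I also have `N[O:12][CH:2]=O`, where C2 sits on O12 as a formyl group on the aminooxy oxygen. New at the end are a carbon-carbon double bond and a link between the formyl carbon and O12.

On to the second reaction, which starts from `C[N:11]([CH3:5])[CH2:7][CH:9]=[O:10]`. The nitrogen N11 is a tertiary amine. It carries two methyl groups, and one of them is C5, which bears H5. Its third carbon is the methylene carbon C7. C7 is joined to the aldehyde carbon C9, and C9 is double-bonded to O10.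

Here I count six changes. O10-H5 forms. C5-H5 breaks. N11-C7 breaks. N11-C5 rises to a double bond. C7-C9 rises to a double bond. C9-O10 drops to a single bond. Six atoms make the ring at the transition state: H5, C5, N11, C7, C9 and O10. H5 leaves C5 and lands on O10. The methyl group that stays on N11 has no part in these changes.

At the end I have `[CH2:5]=[N:11]C`, an imine, with N11 double-bonded to C5. I also have `[CH2:7]=[CH:9][OH:10]`, an enol: O10 holds the former H5, and C9 is double-bonded to C7. The aldehyde is gone. A carbon-nitrogen double bond and a carbon-carbon double bond are new.

I lay the two drawings next to each other. Both start from an aldehyde that also bears nitrogen. Both end with a new carbon-carbon double bond. In both, a single bond from carbon to another element breaks: to oxygen in the first reaction, to nitrogen in the second. The formyl group stays whole in the first reaction. In the second reaction the aldehyde oxygen ends as a hydroxyl oxygen. The ring holds four atoms in the first reaction and six in the second. The first reaction has an oxygen-nitrogen link in its chain, and the second reaction has none. These are some of the differences in the drawings, and others stand there too.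

Reading across both drawings, in the second reaction a hydrogen is among the atoms whose bonds form or break, in the first reaction none is; both start from one molecule and end as more than one; the two are paired because their electronic barriers lie within 5.0 kcal/mol, their heavy atoms within three, they share no molecule and are not of one class.

The level is ωB97M-V/def2-TZVP on geometries from B3LYP-D3(BJ)/def2-SVP in the gas phase throughout; each barrier is counted from the minimum at the reactant end of the path. Zero-point and thermal terms come from a frequency calculation at B3LYP-D3(BJ)/def2-SVP, at 298.15 K.

The barrier of the first reaction, kind by kind, in kcal/mol: 60.1 (electronic energy), 58.0 (with zero-point energy), 57.7 (enthalpy), 58.8 (free energy, harmonic, 1 atm), 58.6 (free energy, low modes after Grimme, 1 M).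

From electronic energy to free energy, the second reaction's barrier in kcal/mol reads 61.0 (electronic energy), 57.4 (zero-point energy added), 57.0 (enthalpy), 58.0 (free energy, harmonic, 1 atm), 58.0 (free energy, low modes after Grimme, 1 M).

Moving the standard state from 1 atm to 1 M leaves both free-energy barriers as they are: in each reaction one species goes in and one saddle point comes out. The low modes' treatment after Grimme moves the first reaction's barrier by about -0.2 and the second's by about -0.1 kcal/mol in the last step, apart from the standard state.

In electronic energy and in free energy (low modes after Grimme, 1 M) alike the two barriers lie within 1.0 kcal/mol of each other. Step by step, the first reaction's barrier less the second's changes by +1.5 with zero-point energy, by +0.1 on the way to enthalpy, by +0.1 on the way to free energy and by -0.2 kcal/mol in the last step: together +1.5 kcal/mol, from -0.9 kcal/mol in electronic energy to +0.6 kcal/mol in free energy (low modes after Grimme, 1 M); a plus raises the first reaction's barrier against the second's. Of the four steps zero-point energy moves the gap most; that step leads in 81 of every 100 pairs of this kind (a hydrogen at the changing bonds in one reaction alone; both from one molecule to more than one) chosen as this one is, computed alike, in which one step leads at all. With zero-point energy the second reaction's barrier changes by -3.6 and the first reaction's by -2.1 kcal/mol: the lower step is the second reaction's.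

In the second reaction, C5-H5 sits on a methyl group of the amine nitrogen N11.

As drawn, the first reaction starts with eight bonds to hydrogen, the second with nine. Above 2,500 cm-1 the first reaction has eight modes in the reactant and eight at the saddle point, the second nine and eight; in both the first count equals the number of bonds to hydrogen atoms; the second reaction has one such mode fewer at its saddle point and one bond to hydrogen that breaks, C5-H5; the first reaction has none fewer and none that breaks. The modes above 2,500 cm-1 move the first reaction's barrier by +0.4 and the second's by -3.2 kcal/mol: the second reaction's part is the lower; all other modes together move the first's by -2.5 and the second's by -0.4 kcal/mol. In this pair, as in 82 of 100 of its kind, the lower zero-point step is that of the reaction with a hydrogen among the atoms whose bonds form or break; here every pair of the kind is counted, whichever step leads, and only the two zero-point steps are compared. Stretches of bonds to hydrogen make up the modes above 2,500 cm-1; the second reaction's saddle point has one such stretch fewer than the reactant, that of the bond to hydrogen that breaks, and that stretch's zero-point energy comes off the barrier; of the gap of 3.6 kcal/mol that the modes above 2,500 cm-1 put between the two zero-point steps, all other modes together close 2.1 kcal/mol again.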